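Let us start with what hangs on the reacting atoms in `O=C[C:7]([CH:4]=[CH2:3])=[CH2:6].FC[CH:2]=[O:5]>>O=C[C:7]1=[CH:4][CH2:3][O:5][C@H:2](CF)[CH2:6]1`. C7 is bonded to C4 and C6 and also bears the formyl group. C2 is the carbonyl carbon of the second molecule, and it bears the fluoromethyl group.

As drawn, from left to right, this step is a hetero-Diels-Alder reaction of a diene with a heterodienophile.

Reading the drawing, C6-C2 forms and C3-O5 forms, so a ring of six atoms closes. C2-O5 drops to a single bond, C6-C7 and C4-C3 drop to single bonds, and C7-C4 rises to a double bond.

What height should we give this climb from the structures alone? The forecaster reasoned that the fluoromethyl group would make the carbonyl more electrophilic. The forecaster thought that the formyl group on C7 would pull electron density out of the diene. It concluded that the pairing would lack a strong push-pull match. The forecaster also judged that a carbonyl would be a poor partner next to an alkene because its pi bond would be strong and polar.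

For the energy of the whole step, the forecaster reasoned that three pi bonds would be traded for two sigma bonds and a new carbon-carbon double bond. It expected the conjugation of the formyl group to be kept. The forecaster argued that the strong carbon-oxygen pi bond given up would leave the step less exothermic than all-carbon cases.

Now we fix our ground: the setting, unless another is named: electronic energy, ωB97M-V/def2-TZVP//B3LYP-D3(BJ)/def2-SVP, the gas phase, with a barrier measured from the separated molecules. This step's numbers are for its exo transition state. The bare climb comes out as a barrier of 23.5 kcal/mol above the separated molecules, in electronic energy at ωB97M-V/def2-TZVP//B3LYP-D3(BJ)/def2-SVP in the gas phase.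

The blind forecast of 26.0 kcal/mol for the barrier in electronic energy above the separated molecules at ωB97M-V/def2-TZVP//B3LYP-D3(BJ)/def2-SVP in the gas phase proved 2.5 kcal/mol too high.

Zero-point energy is the vibrational energy that a molecule retains even in its lowest state. Including that term, we arrive at a barrier of 25.6 kcal/mol above the separated molecules, in electronic energy with zero-point energy at ωB97M-V/def2-TZVP//B3LYP-D3(BJ)/def2-SVP in the gas phase. Enthalpy then brings a barrier of 24.6 kcal/mol above the separated molecules, in enthalpy at ωB97M-V/def2-TZVP//B3LYP-D3(BJ)/def2-SVP in the gas phase. Next on the board goes a barrier of 38.6 kcal/mol above the separated molecules, in free energy (harmonic, 1 atm) at ωB97M-V/def2-TZVP//B3LYP-D3(BJ)/def2-SVP in the gas phase. Treating the low modes separately, we write a barrier of 39.0 kcal/mol above the separated molecules, in free energy (low modes after Grimme, 1 atm) at ωB97M-V/def2-TZVP//B3LYP-D3(BJ)/def2-SVP in the gas phase. Turning to the standard state, we have a barrier of 36.7 kcal/mol above the separated molecules, in free energy (harmonic, 1 M) at ωB97M-V/def2-TZVP//B3LYP-D3(BJ)/def2-SVP in the gas phase. With both treatments in place, we reach a barrier of 37.1 kcal/mol above the separated molecules, in free energy (low modes after Grimme, 1 M) at ωB97M-V/def2-TZVP//B3LYP-D3(BJ)/def2-SVP in the gas phase.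

Now, where does the step lead? The step delivers a -33.7 kcal/mol reaction energy between the separate, relaxed molecules of the two sides, in electronic energy at ωB97M-V/def2-TZVP//B3LYP-D3(BJ)/def2-SVP in the gas phase.

The blind forecast of -22.0 kcal/mol for the reaction energy in electronic energy between the separate, relaxed molecules of the two sides at ωB97M-V/def2-TZVP//B3LYP-D3(BJ)/def2-SVP in the gas phase proved 11.7 kcal/mol too high.

The path shows a -31.7 kcal/mol reaction energy between the minima at the two ends of the path, in electronic energy at ωB97M-V/def2-TZVP//B3LYP-D3(BJ)/def2-SVP in the gas phase. The calculation also holds a -30.5 kcal/mol reaction energy between the minima at the two ends of the path, in electronic energy at B3LYP-D3(BJ)/def2-SVP in the gas phase.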